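Two bonds have to be made in `CC(C)(C)[N+:6](=[CH2:5])[O-:9].C1CC1[C:7]#[CH:4]>>CC(C)(C)[N:6]1[CH2:5][C:7](C2CC2)=[CH:4][O:9]1`: C5-C7, a new bond between the methylene carbon of the nitrone and the substituted alkyne carbon, and O9-C4, a new bond between the nitrone oxygen and the terminal alkyne carbon. C5-N6 drops to a single bond. C7-C4 is drawn triple on the left and double on the right. The formal charges on N6 and O9 are gone in the product as drawn. The new ring holds five atoms: N6, C5, C7, C4 and O9. The tert-butyl group stays on N6 and the cyclopropyl group stays on C7.

As drawn, from left to right, this step is a 1,3-dipolar cycloaddition of a nitrone to an alkyne.

What is the barrier of this step? One saddle point stands between these two ends, and its height can be quoted in several kinds of energy. How high is it in each kind, and where do the numbers lie once the standard state changes as well?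

One convention needs stating before any number. Unless something else is named, barriers are counted from the separated molecules and given in electronic energy, in the gas phase, at ωB97M-V/def2-TZVP//B3LYP-D3(BJ)/def2-SVP. For the saddle point the calculation has a barrier of 15.1 kcal/mol in electronic energy above the separated molecules at ωB97M-V/def2-TZVP//B3LYP-D3(BJ)/def2-SVP in the gas phase.

The vibrations enter next, beginning with their zero-point energy. With that term included, the step has a barrier of 16.3 kcal/mol in electronic energy with zero-point energy above the separated molecules at ωB97M-V/def2-TZVP//B3LYP-D3(BJ)/def2-SVP in the gas phase. Expressed as a shift, the barrier, counted from the separated molecules, rises by 1.2 kcal/mol when electronic energy with zero-point energy takes the place of electronic energy at B3LYP-D3(BJ)/def2-SVP in the gas phase.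

Enthalpy is the next kind of energy, and here the step carries a barrier of 15.9 kcal/mol in enthalpy above the separated molecules at ωB97M-V/def2-TZVP//B3LYP-D3(BJ)/def2-SVP in the gas phase. Set beside the bare value, the barrier, counted from the separated molecules, moves by 0.8 kcal/mol when enthalpy takes the place of electronic energy at B3LYP-D3(BJ)/def2-SVP in the gas phase: the two values count as about the same.

Free energy comes after that. With harmonic vibrations the calculation arrives at a barrier of 28.4 kcal/mol in free energy (harmonic, 1 atm) above the separated molecules at ωB97M-V/def2-TZVP//B3LYP-D3(BJ)/def2-SVP in the gas phase. Expressed as a shift, the barrier, counted from the separated molecules, rises by 13.3 kcal/mol when free energy (harmonic, 1 atm) takes the place of electronic energy at B3LYP-D3(BJ)/def2-SVP in the gas phase.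

The treatment of low modes after Grimme gives each vibration an entropy between that of a harmonic oscillator and that of a free rotor, closer to the rotor the softer the vibration, while zero-point energy and enthalpy stay harmonic. Treated in this way, the low modes bring a barrier of 29.5 kcal/mol in free energy (low modes after Grimme, 1 atm) above the separated molecules at ωB97M-V/def2-TZVP//B3LYP-D3(BJ)/def2-SVP in the gas phase.

The standard state is the remaining setting. With harmonic vibrations, the molar standard state gives a barrier of 26.6 kcal/mol in free energy (harmonic, 1 M) above the separated molecules at ωB97M-V/def2-TZVP//B3LYP-D3(BJ)/def2-SVP in the gas phase. With the low modes after Grimme, the same standard state gives a barrier of 27.6 kcal/mol in free energy (low modes after Grimme, 1 M) above the separated molecules at ωB97M-V/def2-TZVP//B3LYP-D3(BJ)/def2-SVP in the gas phase.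

Where does the step lead? Its end point is the ring `CC(C)(C)N1CC(C2CC2)=CO1`. The step has a reaction energy that comes to -40.3 kcal/mol in electronic energy between the minima at the two ends of the path at B3LYP-D3(BJ)/def2-SVP in the gas phase. It also has a reaction energy that comes to -42.5 kcal/mol in electronic energy between the minima at the two ends of the path at ωB97M-V/def2-TZVP//B3LYP-D3(BJ)/def2-SVP in the gas phase.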